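The bonds to be made and broken, named by their atom labels, are read from the reaction as drawn: `Br[C:6]([CH:8]=[CH2:2])=[CH2:3].c1coc([CH:9]=[S:1])n1>>Br[C:6]1=[CH:8][CH2:2][S:1][C@H:9](c2ncco2)[CH2:3]1`. As drawn, from left to right, this step is a hetero-Diels-Alder reaction of a diene with a thiocarbonyl compound. The left side holds two molecules. The diene `[CH2:2]=[CH:8][C:6](=[CH2:3])Br` is a four-carbon chain with methylene ends C2 and C3 and a bromine atom on the inner carbon C6. Its partner `[S:1]=[CH:9]c1ncco1` is a thioaldehyde, and its carbon C9 bears an oxazole ring, joined at the ring carbon between oxygen and nitrogen. The right side holds one molecule, `Br[C:6]1=[CH:8][CH2:2][S:1][C@H:9](c2ncco2)[CH2:3]1`, a six-membered ring of one sulfur atom and five carbon atoms. Two bonds are new on that side. C3-C9 forms, joining the methylene end beside the bromine-bearing carbon to the thiocarbonyl carbon. C2-S1 forms, joining the other methylene end to sulfur. Of the two ways in which these partners can be joined, the drawing has this one. C9-S1 drops to a single bond, and so do C3-C6 and C8-C2 of the diene. C6-C8 rises to a double bond, and the bromine atom stands on that ring double bond. C9 is a stereocentre in the drawn product, and the drawing gives it one configuration. The class is one in which two molecules become one; the two reaction energies told here are taken between the separate, relaxed molecules of the two sides, as the product side's energy less the reactant side's; the geometries, the harmonic frequencies and the energies all come from one level, B3LYP-D3(BJ)/def2-SVP in the gas phase; free energies are for ideal gases at 298.15 K, each species at 1 atm; the entropy term of a correction is minus that temperature times the change of entropy, so a loss of entropy gives it a plus sign. This step's reaction energy: -40.7 kcal/mol in electronic energy, -23.1 kcal/mol in free energy; the correction is +17.6 kcal/mol. By itself the entropy term is +14.2 kcal/mol: of two molecules' translation and rotation only one molecule's is left in the product; what is left of the correction, +3.4 kcal/mol, is zero-point energy and thermal enthalpy. Leaving the class aside and counting all 30,148 computed steps in which two molecules become one, none larger than 28 non-hydrogen atoms, +18.1 kcal/mol is the median correction, and from +16.0 kcal/mol to +19.8 kcal/mol lie four in five; so the rule by the count of molecules reads, for a step of no known class: its electronic reaction energy plus 18.1 kcal/mol, with 2.1 kcal/mol as the margin. That count is mostly of cycloadditions, though, and a whole class of any kind can lie outside its margin, often at about 15 kcal/mol. Taken by itself, this class has 160 counted steps with a median correction of +17.9 kcal/mol, and +16.9 kcal/mol to +18.9 kcal/mol holds four in five; this step's own correction lies inside that range. To estimate the reaction energy in free energy of a further step of this class, add 17.9 kcal/mol to its electronic reaction energy and allow a margin of 1.0 kcal/mol (that range's widest reach from the median: at least four in five of the counted corrections are inside that margin); the margins told here describe the correction's spread, not the reaction energy's accuracy. Here the rule by the count of molecules yields -22.6 kcal/mol and the calculation -23.1 kcal/mol: a gap of 0.5 kcal/mol, inside that rule's margin of 2.1 kcal/mol. By the class's median, -40.7 kcal/mol plus 17.9 kcal/mol, the estimate for this step is -22.8 kcal/mol: a gap of 0.3 kcal/mol to the computed -23.1 kcal/mol, inside the class's margin of 1.0 kcal/mol; of the two the class's rule lands nearer.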